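`COC(=O)C[N+:7]([B-:6](F)(F)[CH2:5][CH:2]=[CH2:1])=[CH2:3]>>COC(=O)C[N:7]([B:6](F)F)[CH2:3][CH2:1][CH:2]=[CH2:5]`

`F[B-:6](F)([CH2:5][CH:2]=[CH2:1])[N+:7](C1OCCO1)=[CH2:3]>>F[B:6](F)[N:7](C1OCCO1)[CH2:3][CH2:1][CH:2]=[CH2:5]`

Read from left to right, both reactions drawn here are of one class: each is a transfer of the allyl group from boron to the imine carbon within the adduct of an allylborane with an imine, over a ring of six, giving an aminoborane.

The one change between the two structures is the group on N7: the (methoxycarbonyl)methyl member carries a methylene joined to a methyl ester there, and the 1,3-dioxolan-2-yl member carries a five-membered ring with two oxygens, attached through the ring carbon that stands between those oxygens. Everything else in the two molecules is the same. Each reactant is a neutral molecule with two formal charges: N7 is positive, B6 is negative, and the two atoms are bonded to each other. N7 is also double-bonded to C3, a methylene carbon. B6 carries two fluorines and an allyl chain, with C5 on boron and a double bond between C1 and C2. In both reactions C1-C3 forms and C5-B6 breaks. C1-C2 drops to a single bond, C2-C5 rises to a double bond and N7-C3 drops to a single bond. The changed group sits directly on N7, one of the reacting atoms, which stands next to C3, the carbon that gains a bond, and next to B6, the boron that loses one. Each product is a neutral aminoborane: N7 keeps its group and its boron with two fluorines, and now carries a four-carbon chain, C3, C1, C2 and C5, ending in an alkene.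

The geometries come from B3LYP-D3(BJ)/def2-SVP for both levels; a gap is called only where it is larger than 1.0 kcal/mol; both members' barriers are counted from the reactant at its lowest located minimum; electronic energy and the gas phase apply to every barrier here. Each member's transition state is a boat; the chair paths are not compared here.

For the (methoxycarbonyl)methyl member the barrier at B3LYP/def2-SVP is 12.9 kcal/mol, for the 1,3-dioxolan-2-yl member it is 11.3 kcal/mol; the gap is 1.6 kcal/mol, and the lower barrier is the 1,3-dioxolan-2-yl member's.

The (methoxycarbonyl)methyl member's barrier stands at 10.6 kcal/mol and the 1,3-dioxolan-2-yl member's at 9.7 kcal/mol at B3LYP-D3(BJ)/def2-SVP, a gap of 0.9 kcal/mol: too close to call.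

Set against B3LYP/def2-SVP, B3LYP-D3(BJ)/def2-SVP moves the (methoxycarbonyl)methyl member's barrier by -2.3 kcal/mol and the 1,3-dioxolan-2-yl member's by -1.6 kcal/mol; the gap, the 1,3-dioxolan-2-yl member's barrier less the (methoxycarbonyl)methyl member's, goes from -1.6 kcal/mol to -0.9 kcal/mol: a move of 0.7 kcal/mol.

Over 182 counted pairs, made of 134 reactions of this class, barriers move by 1.4 kcal/mol in the median, gaps by 0.4 kcal/mol, each taken without its sign; in eight of ten pairs the gap moves by 1.5 kcal/mol at most; taken over the 113 pairs whose gap is called at B3LYP/def2-SVP: the same order at B3LYP-D3(BJ)/def2-SVP in 99, the other order in none, too close to call in 14; this pair is among those counted.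

Turning to a further pair of the class, the gap at B3LYP-D3(BJ)/def2-SVP is estimated as the gap at B3LYP/def2-SVP, plus or minus 1.5 kcal/mol in eight cases of ten; a barrier by itself moves by 1.4 kcal/mol in the median, at least twice as far as a gap (0.4 kcal/mol); the 1.5 kcal/mol comes from the spread of the gaps' moves and says nothing of the error of either level.

This pair's own move of the gap, 0.7 kcal/mol, lies within the 1.5 kcal/mol that covers eight cases of ten; the order of the two is called at B3LYP/def2-SVP and too close to call at B3LYP-D3(BJ)/def2-SVP.

How often such an estimate holds was counted on some computed cases of the class; for further cases it may hold less often.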